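Question: of the four paths computed from `C=C/C=C/OC` and `CC(=S)c1ccccc1`, which has the lowest barrier, and what at the transition state goes with it?

All four start from the same two molecules and all four end in a ring of six atoms; they differ in which end of the diene takes sulfur and in the name endo or exo. In the diene `CO/[CH:9]=[CH:2]/[CH:4]=[CH2:8]`, C9 carries the methoxy group and C8 is a methylene end. In `C[C:3](c1ccccc1)=[S:7]`, C3 carries the methyl and phenyl groups and is doubly bonded to S7. The endo sulfur at more-substituted end path is drawn as `CO/[CH:9]=[CH:2]/[CH:4]=[CH2:8].C[C:3](c1ccccc1)=[S:7]>>CO[C@@H:9]1[CH:2]=[CH:4][CH2:8][C@:3](C)(c2ccccc2)[S:7]1`, where C8-C3 and C9-S7 form. The exo sulfur at more-substituted end path makes the same two bonds. The exo sulfur at less-substituted end path is drawn as `CO/[CH:9]=[CH:2]/[CH:4]=[CH2:8].C[C:3](c1ccccc1)=[S:7]>>CO[C@H:9]1[CH:2]=[CH:4][CH2:8][S:7][C@:3]1(C)c1ccccc1`, where C9-C3 and C8-S7 form, and the endo sulfur at less-substituted end path makes that same pair. In every path C3-S7 drops to a single bond, C4-C2 rises to a double bond, and C8-C4 and C2-C9 drop to single bonds. The reference group for endo and exo is phenyl, and at each transition state the reacting atoms form a ring of six atoms.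

Charges are IAO charges and bond orders are Wiberg bond orders in the IAO basis, at B3LYP-D3(BJ)/def2-SVP. How long are the two new bonds at each transition state? Take the paths that join S7 to C9: the endo form shows 2.17 Å for C8-C3 and 2.59 Å for C9-S7 at the transition state of the endo sulfur at more-substituted end path. At that point, the transition state of the endo sulfur at more-substituted end path is early. Among the paths that join S7 to C8, the exo form has 2.52 Å for C9-C3 and 2.18 Å for C8-S7 at the transition state of the exo sulfur at less-substituted end path. At the transition state of the exo sulfur at less-substituted end path, C9-C3 is less advanced than C8-S7, and the transition state of the exo sulfur at less-substituted end path is central. The endo form of that pair has 2.52 Å for C9-C3 and 2.17 Å for C8-S7 at the transition state of the endo sulfur at less-substituted end path. At the transition state of the endo sulfur at less-substituted end path, C9-C3 is less advanced than C8-S7, and the transition state of the endo sulfur at less-substituted end path is central. Back with S7 joined to C9, the exo form shows 2.20 Å for C8-C3 and 2.61 Å for C9-S7 at the transition state of the exo sulfur at more-substituted end path, and the transition state of the exo sulfur at more-substituted end path is early.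

How high is each barrier? Energies are given in electronic energy at ωB97M-V/def2-TZVP//B3LYP-D3(BJ)/def2-SVP in the gas phase and a barrier is counted from the separated molecules, unless something else is named. One path has an 11.7 kcal/mol barrier in electronic energy above the separated molecules at ωB97M-V/def2-TZVP//B3LYP-D3(BJ)/def2-SVP in the gas phase on the endo sulfur at more-substituted end path. Next comes an 11.1 kcal/mol barrier in electronic energy above the separated molecules at ωB97M-V/def2-TZVP//B3LYP-D3(BJ)/def2-SVP in the gas phase on the exo sulfur at less-substituted end path. The calculation then assigns a 9.4 kcal/mol barrier in electronic energy above the separated molecules at ωB97M-V/def2-TZVP//B3LYP-D3(BJ)/def2-SVP in the gas phase on the endo sulfur at less-substituted end path. The remaining path has a 12.2 kcal/mol barrier in electronic energy above the separated molecules at ωB97M-V/def2-TZVP//B3LYP-D3(BJ)/def2-SVP in the gas phase on the exo sulfur at more-substituted end path. For the pair that joins S7 to C9, the barrier in electronic energy above the separated molecules at ωB97M-V/def2-TZVP//B3LYP-D3(BJ)/def2-SVP in the gas phase on the exo sulfur at more-substituted end path, 12.2 kcal/mol, and that on the endo sulfur at more-substituted end path, 11.7 kcal/mol, are about the same. For the pair that joins S7 to C8, going from the endo sulfur at less-substituted end path to the exo sulfur at less-substituted end path raises the barrier in electronic energy above the separated molecules at ωB97M-V/def2-TZVP//B3LYP-D3(BJ)/def2-SVP in the gas phase by 1.7 kcal/mol, from 9.4 kcal/mol to 11.1 kcal/mol. The endo sulfur at less-substituted end path is favoured over the exo sulfur at less-substituted end path, of the paths computed. Between the two endo paths, going from the endo sulfur at more-substituted end path to the endo sulfur at less-substituted end path lowers the barrier in electronic energy above the separated molecules at ωB97M-V/def2-TZVP//B3LYP-D3(BJ)/def2-SVP in the gas phase by 2.3 kcal/mol, from 11.7 kcal/mol to 9.4 kcal/mol. The series spans a range of 2.8 kcal/mol between the lowest and the highest value of the barrier in electronic energy above the separated molecules at ωB97M-V/def2-TZVP//B3LYP-D3(BJ)/def2-SVP in the gas phase in the series. The lowest barrier in electronic energy above the separated molecules at ωB97M-V/def2-TZVP//B3LYP-D3(BJ)/def2-SVP in the gas phase in the series is 9.4 kcal/mol, on the endo sulfur at less-substituted end path.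

What differs in the charges at the transition state? The atoms to look at are C3 and S7, the two ends of the double bond of the partner. In rising order of the charge on C3 at the transition state: the endo sulfur at less-substituted end path, -0.14 e, and the exo sulfur at less-substituted end path, -0.14 e, about the same; the endo sulfur at more-substituted end path, -0.05 e, and the exo sulfur at more-substituted end path, -0.05 e, about the same. In rising order of the charge on S7 at the transition state: the endo sulfur at more-substituted end path, -0.18 e, and the exo sulfur at more-substituted end path, -0.18 e, about the same; the exo sulfur at less-substituted end path, 0.02 e, and the endo sulfur at less-substituted end path, 0.03 e, about the same. Does the charge on C3 at the transition state go along with the barrier here?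

Among the four paths, in every pair that differs in both, the lower barrier in electronic energy above the separated molecules at ωB97M-V/def2-TZVP//B3LYP-D3(BJ)/def2-SVP in the gas phase goes with the more negative charge on C3 at the transition state; in one further pair the barrier differs though that charge does not.

And the charge on S7 at the transition state?

Among the four paths, in every pair that differs in both, the lower barrier in electronic energy above the separated molecules at ωB97M-V/def2-TZVP//B3LYP-D3(BJ)/def2-SVP in the gas phase goes with the more positive charge on S7 at the transition state; in one further pair the barrier differs though that charge does not.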